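Let us look at the board. On the ring `COC(=O)[c:4]1c(=O)o[cH:2][cH:1][cH:7]1`, C4 carries the ester group and stands next to the ring carbonyl, while C2 carries one hydrogen and stands next to the ring oxygen. On the alkene `N#CC[CH:8]=[CH2:9]`, C8 carries the cyanomethyl group and C9 is a methylene end. We draw the whole step: `COC(=O)[c:4]1c(=O)o[cH:2][cH:1][cH:7]1.N#CC[CH:8]=[CH2:9]>>COC(=O)[C@:4]12C(=O)O[C@H:2]([CH:1]=[CH:7]1)[CH2:9][C@@H:8]2CC#N`.

As drawn, from left to right, this step is a Diels-Alder reaction of a 2-pyrone with an alkene.

Reading the drawing, we see the new bonds C4-C8 and C2-C9. C7-C1 rises to a double bond, and C8-C9 drops to a single bond.

What should we look for from the structures alone? The forecaster reasoned that the delocalized pi system of the ring would have to be disrupted. It expected the barrier to sit above that of a plain butadiene addition. The ester group should lower the frontier orbitals of the diene and favour an electron-rich alkene. The forecaster assumed the partner to be an unactivated alkene with its cyano group insulated by a methylene. It concluded that the electronic match would be poor and would push the barrier up. For the reaction energy, the forecaster reasoned that trading two pi bonds for two sigma bonds should release energy. It expected the lost delocalization and the new oxygen-bridged framework to pay part of that back. The step should then be clearly downhill, with a release smaller than for dienes lacking such a ring.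

Before any energy goes on the board, we fix one convention: barriers are counted from the separated molecules; unless something else is named they are given in electronic energy, in the gas phase, at ωB97M-V/def2-TZVP//B3LYP-D3(BJ)/def2-SVP.

How high is the saddle point? We begin with a barrier in electronic energy above the separated molecules at ωB97M-V/def2-TZVP//B3LYP-D3(BJ)/def2-SVP in the gas phase that comes to 18.1 kcal/mol. As for the climb itself, the blind forecast of 26.0 kcal/mol for the barrier in electronic energy above the separated molecules at ωB97M-V/def2-TZVP//B3LYP-D3(BJ)/def2-SVP in the gas phase lies 7.9 kcal/mol over the calculated value.

Now we go through the kinds of energy. Next comes a barrier in electronic energy with zero-point energy above the separated molecules at ωB97M-V/def2-TZVP//B3LYP-D3(BJ)/def2-SVP in the gas phase that comes to 19.6 kcal/mol. In enthalpy we write a barrier in enthalpy above the separated molecules at ωB97M-V/def2-TZVP//B3LYP-D3(BJ)/def2-SVP in the gas phase that comes to 18.8 kcal/mol.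

The free energy of activation is the free-energy difference between the transition state and the starting species at a given temperature and standard state.

The harmonic treatment gives a barrier in free energy (harmonic, 1 atm) above the separated molecules at ωB97M-V/def2-TZVP//B3LYP-D3(BJ)/def2-SVP in the gas phase that comes to 33.4 kcal/mol. With the low modes treated after Grimme, we have a barrier in free energy (low modes after Grimme, 1 atm) above the separated molecules at ωB97M-V/def2-TZVP//B3LYP-D3(BJ)/def2-SVP in the gas phase that comes to 34.0 kcal/mol. Changing the standard state, we write a barrier in free energy (harmonic, 1 M) above the separated molecules at ωB97M-V/def2-TZVP//B3LYP-D3(BJ)/def2-SVP in the gas phase that comes to 31.5 kcal/mol. The same change with the Grimme treatment gives a barrier in free energy (low modes after Grimme, 1 M) above the separated molecules at ωB97M-V/def2-TZVP//B3LYP-D3(BJ)/def2-SVP in the gas phase that comes to 32.1 kcal/mol.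

Where else can the count begin? The two partners also form a complex, and that minimum is a starting point of its own. From it, the calculation has a barrier in electronic energy above the complex of the two partners at ωB97M-V/def2-TZVP//B3LYP-D3(BJ)/def2-SVP in the gas phase that comes to 26.4 kcal/mol. The free-energy count from that zero gives a barrier in free energy (low modes after Grimme, 1 atm) above the complex of the two partners at ωB97M-V/def2-TZVP//B3LYP-D3(BJ)/def2-SVP in the gas phase that comes to 28.8 kcal/mol.

Where does the step lead? We write a -32.4 kcal/mol reaction energy in electronic energy between the separate, relaxed molecules of the two sides at ωB97M-V/def2-TZVP//B3LYP-D3(BJ)/def2-SVP in the gas phase. The blind forecast of -21.0 kcal/mol for the reaction energy in electronic energy between the separate, relaxed molecules of the two sides at ωB97M-V/def2-TZVP//B3LYP-D3(BJ)/def2-SVP in the gas phase lies 11.4 kcal/mol over the calculated value. The path has a -23.2 kcal/mol reaction energy in electronic energy between the minima at the two ends of the path at ωB97M-V/def2-TZVP//B3LYP-D3(BJ)/def2-SVP in the gas phase. The geometry level shows a -16.4 kcal/mol reaction energy in electronic energy between the minima at the two ends of the path at B3LYP-D3(BJ)/def2-SVP in the gas phase.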